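As drawn, `C/[N:6]=[C:9](\C1CC1)[CH-:5][N+:2]#[C:1]c1cccc(Cl)c1>>C[n:6]1[c:9](C2CC2)[cH:5][n:2][c:1]1-c1cccc(Cl)c1` carries a methyl group on N6, a cyclopropyl group on C9, one hydrogen on C5 and a chlorophenyl group on C1, with the chlorine meta to the ring carbon bonded to C1. The step drawn here, read from left to right, is a ring closure of a C-imidoyl nitrile ylide to an imidazole. The reactant is one neutral open-chain molecule whose backbone runs N6, C9, C5, N2, C1. Its formal charges sit on neighbouring atoms: plus on N2, minus on C5. N6 is doubly bonded to C9, C9 singly bonded to C5, C5 singly bonded to N2, and N2 triply bonded to C1. N6 and C1 stand at the two ends of this backbone, and in the reactant they share no bond. Each of these end atoms has two neighbours there: N6 has the methyl carbon and C9, and C1 has N2 and the ring carbon of the chlorophenyl group. One new bond forms in the step, C1-N6, and it closes the backbone on itself. With localised bonds drawn in the product, C9-N6 drops to a single bond, C5-C9 rises to a double bond, and C1-N2 drops from a triple to a double bond. The product is a five-membered ring carrying no formal charge, in which C1 now bears two nitrogens and the chlorophenyl group, and N6 bears the methyl group, C9 and C1. In this class one molecule passes through the saddle point; its barriers here are measured from the reactant at its lowest located minimum, at B3LYP-D3(BJ)/def2-SVP, on that level's own geometries and harmonic frequencies, the gas ideal at 1 atm, 298.15 K. To the electronic barrier are added the changes in zero-point energy and thermal enthalpy and the entropy term, which is minus the temperature times the change in entropy. This step's correction, -0.6 kcal/mol, is the barrier in free energy, 1.0 kcal/mol, less the electronic barrier, 1.6 kcal/mol. In the 77 steps counted for this class the median correction is +0.6 kcal/mol, four in five from +0.1 kcal/mol to +1.2 kcal/mol; this step's correction lies under that range. Adding 0.6 kcal/mol to the electronic barrier of each of these steps gave the one in free energy to within 0.6 kcal/mol in at least four cases in five: the margin to keep. Here: 2.2 kcal/mol by the sum, 1.0 kcal/mol by the calculation: 1.2 kcal/mol apart, outside the margin.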